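The bonds to be made in `[CH:9]#[N+:8][O-:6].O=C1C=CC(=O)N1C[CH:5]=[CH2:4]>>O=C1C=CC(=O)N1C[C@@H:5]1[O:6][N:8]=[CH:9][CH2:4]1` are C9-C4 and O6-C5, and none has to be broken outright. Two further bonds change their order as drawn: C9-N8 drops to a double bond and C4-C5 drops to a single bond. The partners can be read one at a time. The parent nitrile oxide `[CH:9]#[N+:8][O-:6]` is a chain of three heavy atoms, C9, N8 and O6, with a hydrogen on C9, a formal positive charge on N8 and a formal negative charge on O6. The two ends of that chain, C9 and O6, take up the new bonds, and N8 in the middle takes up none. The other partner, `[CH2:4]=[CH:5]CN1C(=O)C=CC1=O`, is a maleimide whose ring nitrogen carries an allyl group. It holds two carbon-carbon double bonds: one inside the five-membered imide ring, between the two carbonyl groups, and one at the end of the allyl arm, joining C5 and C4. The reaction as drawn uses the double bond of the arm and leaves the ring double bond and both carbonyl groups untouched. C4 is the terminal methylene carbon; C5 is the inner carbon, joined through a methylene link to the imide nitrogen. The labels fix the orientation: C9 goes to the terminal C4, and O6 goes to the substituted C5. Walking round the atoms of the product `O=C1C=CC(=O)N1C[C@H:5]1[CH2:4][CH:9]=[N:8][O:6]1` gives a new five-membered ring: C5, O6, N8, C9, C4 and back to C5. C5 is now a stereocentre bearing a hydrogen, O6, C4 and the methylene link to the imide, and N8 and O6 carry no formal charge. Both new bonds arise in the same step, and at the saddle point the reacting atoms C9, N8, O6, C5 and C4 form a ring of five atoms.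

Each number in a solvent rests on single points at the gas-phase geometries, in electronic energy at B3LYP-D3(BJ)/def2-SVP, and is set against the gas phase; the barrier is counted from the complex of the two partners; up to 0.5 kcal/mol counts as about the same. The calculation gives this step a barrier of 14.3 kcal/mol in the gas phase. In the conductor-like model acetonitrile raises the barrier by 0.3 kcal/mol and toluene raises it by 0.2 kcal/mol: both count as about the same as in the gas phase. In SMD acetonitrile raises the barrier by 0.1 kcal/mol and toluene raises it by 0.2 kcal/mol: both count as about the same as in the gas phase. Which of the two continuum models is used, the conductor-like one or SMD, moves the barrier by no more than 0.5 kcal/mol for either solvent. Charges are IAO charges. The labelled atoms are C4 and C5 of the allyl arm and C9, N8 and O6 of the nitrile oxide; at them C9-C4 and O6-C5 form, C9-N8 drops to a double bond and C4-C5 drops to a single bond. At the transition state the labelled atoms bear 0.21 e less charge, signs aside, than at the reactant end of the path. Take 100 steps computed alike whose labelled atoms bear over 0.10 e less charge, signs aside, at the transition state: acetonitrile in the conductor-like model lowers the barrier in 31 of them, leaves it about the same in 37 and raises it in 32; this step is among the 37 with about the same barrier; in SMD acetonitrile leaves this step's barrier about the same.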